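Which bonds have to be made and broken in `CC(=O)N(C)[C:5](/[CH:1]=[N:3]/C)=[N+:8]=[N-:6]>>CC(=O)N(C)[c:5]1[cH:1][n:3](C)[n:6][n:8]1`?

As drawn, from left to right, this step is a ring closure of an alpha-diazoimine to a 1,2,3-triazole.

One new bond forms, N3-N6, joining the imine nitrogen to the terminal nitrogen of the diazo group. Among the connections as drawn, nothing breaks.

What sits at these atoms in the open-chain reactant? N3 bears a methyl group and is doubly bonded to C1, which carries one hydrogen. C5 bears C1, the diazo group and the amide nitrogen, and that nitrogen carries a methyl group and an acetyl group. N8, the central diazo nitrogen, has the positive formal charge, and N6 has the negative one.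

How do the drawn bonds change? In a Kekulé drawing of the product, C1-C5 rises to a double bond, and N3-C1 and C5-N8 each drop to a single bond. The product as drawn has no formal charges.

What ring results? A five-membered one, with three nitrogens in a row, N3, N6 and N8, and two carbons, C1 and C5.

Every barrier is taken from the reactant at its lowest located minimum; every structure stays as optimised in the gas phase; a solvent model changes the energy alone; the level is B3LYP-D3(BJ)/def2-SVP throughout, and the kind of energy is electronic.

For this step a barrier of 7.7 kcal/mol in a conductor-like polarizable continuum model of acetonitrile stands beside one of 7.1 kcal/mol in the SMD (solvation model based on density) continuum model of acetonitrile, a shift of -0.6 kcal/mol with the change of model.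

Looking at all 92 counted steps of this class, the shifts centre on a median of -0.6 kcal/mol, with eight of ten inside -0.7 kcal/mol to -0.4 kcal/mol; this step belongs to those counted and lies within that span.

When a further step of the class is taken up, the barrier in the SMD model of acetonitrile is estimated as the one in the conductor-like model of acetonitrile less 0.6 kcal/mol, plus or minus 0.2 kcal/mol, the farthest that the span runs from its median; such a margin leaves each model's own error aside.

Put to this step, the rule gives 7.7 kcal/mol less 0.6 kcal/mol, or 7.1 kcal/mol: to the tenth the barrier computed in the SMD model of acetonitrile; had nothing been taken off, 0.6 kcal/mol would lie between the two.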